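Notes to self on a shift of an oxygen substituent across three carbons. Start from what is drawn. The reactant is `C/C=C(/N)C(=O)OO`, with labels `C/[CH:9]=[C:1](/N)[C:8](=O)[O:4]O`. C9 is the alkene carbon that carries a methyl group and one hydrogen. C1 is its double-bond partner and carries the amino group. C1 is also joined to C8, the carbonyl carbon. C8 holds the carbonyl oxygen and O4, and O4 is bonded to a further oxygen that bears a hydrogen. The product is `C[CH:9]([O:4]O)[C:1](N)=[C:8]=O`. There O4, still attached to its hydroxyl oxygen, sits on C9, and C8 keeps only C1 and the carbonyl oxygen as neighbours.

Bookkeeping of the bonds: C9-O4 forms. C8-O4 breaks. C1-C9 drops to a single bond. C8-C1 rises to a double bond. The reacting atoms C8, C1, C9 and O4 form a ring of four atoms at the transition state, with O4 as the bridge between the two end carbons.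

What would one expect from the structures alone? The forecaster reasoned that a shift through such a four-centred arrangement should be costly, since the migrating oxygen could not overlap with both carbons at once. It reasoned that two features should soften the cost. The forecaster pictured the peroxy group as a weak leaving group, so that the bond at C8 could stretch and put negative charge on O4 while C9 was not yet engaged. The forecaster argued that the amino group on C1 would push its lone pair toward positive charge growing on C9 (a mistake, since a group on the middle carbon of an allyl unit cannot take up that charge by resonance), and that the methyl group on C9 would help as well. From this the forecaster concluded that C8-O4 would change before C9-O4. It expected the saddle point to sit midway between the two end structures. It also expected a single stage, with no plateau beyond the top, and a barrier that the two supposed helping features should bring down.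

Now along the computed path. Conventions once: energies are given in electronic energy at B3LYP-D3(BJ)/def2-SVP in the gas phase, unless something else is named, and a barrier is counted from the minimum at the reactant end of the path. Also, charges are IAO charges and bond orders are Wiberg bond orders in the IAO basis.

At the reactant end, look at how O4 stands relative to its old and its new carbon: at 1% of the stretch of the path in which the bonds change the electronic energy at B3LYP-D3(BJ)/def2-SVP in the gas phase is 5.9 kcal/mol above the minimum at the reactant end of the path, with C9-O4 at 2.88 Å (bond order 0.00), C8-O4 at 1.40 Å (0.92).

Next question: where is the top? For the location, the transition state lies at 66% of the stretch of the path in which the bonds change. On that placement, the blind forecast that the transition state would be central holds: judged by how far the bond changes have come, the transition state is central.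

How high is it? The calculation finds a 60.1 kcal/mol barrier in electronic energy above the minimum at the reactant end of the path at B3LYP-D3(BJ)/def2-SVP in the gas phase. A single-point check on the same geometry gives a 61.5 kcal/mol barrier in electronic energy above the minimum at the reactant end of the path at ωB97M-V/def2-TZVP//B3LYP-D3(BJ)/def2-SVP in the gas phase. As for the height, the blind forecast of 38.0 kcal/mol for the barrier in electronic energy above the minimum at the reactant end of the path at B3LYP-D3(BJ)/def2-SVP in the gas phase came out 22.1 kcal/mol too low.

Do the two bonds to O4 change one by one? C9-O4 reaches half of its change at 68% of the stretch of the path in which the bonds change, and C8-O4 reaches half of its change at 68% of that stretch. The sequence: the blind forecast that C8-O4 would change before C9-O4 along the path does not hold: along the path C9-O4 and C8-O4 change together.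

The forecast that the path would run in one stage holds: along the path the bonds change in one stage.

Finally the product end, with the same two distances to check, now that O4 has changed partners: at 98% of the stretch of the path in which the bonds change the electronic energy at B3LYP-D3(BJ)/def2-SVP in the gas phase is 30.1 kcal/mol above the minimum at the reactant end of the path, with C9-O4 at 1.46 Å (bond order 0.90), C8-O4 at 2.23 Å (0.08).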